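`[O:7]=[CH2:5].C[C:8](C)([NH2:6])[CH3:1]`

Groups first: C5 of formaldehyde carries two hydrogens and a double bond to O7, and C8 of tert-butylamine carries three methyl groups, C1 among them, plus the amino nitrogen N6, in `[O:7]=[CH2:5].C[C:8](C)([NH2:6])[CH3:1]>>[OH:7][CH2:5][CH3:1].C[C:8](C)=[NH:6]`. A carbon-carbon bond forms, a hydrogen-oxygen bond forms, a carbon-carbon bond breaks, a hydrogen-nitrogen bond breaks, a carbon-nitrogen single bond becomes a double bond and a carbon-oxygen double bond becomes a single bond: this step and the other members of its class, steps that start from two molecules, taken from a public data set and computed anew, share this pattern of bonds. For the class it counts which bonds change and which of them share an atom, nothing else in the molecules; no member has more than 10 non-hydrogen atoms. C8 bears no hydrogen, and N6 bears two, H6 being one of them. O7 has C5 as its only neighbour. The amine gives up two things to formaldehyde: the methyl group on C1 and the hydrogen H6. C1-C8 breaks and C5-C1 forms, which hands the methyl group from C8 over to C5. N6-H6 breaks and O7-H6 forms, which hands H6 from nitrogen to oxygen. C8-N6 rises to a double bond and C5-O7 drops to a single bond. At the saddle point C1, C5, O7, H6, N6 and C8 form a ring of six atoms. New in the products: C5 is the methylene carbon of ethanol, and its hydroxyl oxygen O7 now bears the former H6. C8 is the imine carbon of acetone imine, with two methyl groups on it, and N6 now bears one hydrogen. Barriers from the separated molecules, in electronic energy, in the gas phase, on geometries optimised at B3LYP-D3(BJ)/def2-SVP. This step's barrier is 53.0 kcal/mol at B3LYP-D3(BJ)/def2-SVP and 62.8 kcal/mol at ωB97M-V/def2-TZVP: it moves by +9.8 kcal/mol. Of its class 98 steps are computed alike: for them that move has a median of +10.1 kcal/mol, and eight of ten lie between +8.2 kcal/mol and +12.1 kcal/mol: this step lies inside that span. The barrier at B3LYP-D3(BJ)/def2-SVP with the class's median added came within 2.0 kcal/mol of the barrier at ωB97M-V/def2-TZVP in eight of ten or more of these steps: allow for as much on a next step of the class. Two distances for this step: 9.8 kcal/mol between its barriers at B3LYP-D3(BJ)/def2-SVP and at ωB97M-V/def2-TZVP as they stand, 0.3 kcal/mol once the median is added (63.1 kcal/mol): the latter is within the allowance. This step is itself among the 98 steps counted.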